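Question: for the step `C[N:1]=[CH2:6].[H]/N=[C:9](/C)[NH2:3]>>[H]/N=[C:9](/C)[N:1](C)[CH2:6][NH2:3]`, how does the computed barrier depend on the level at which the energy is evaluated?

Answer. Start from the structures as drawn. In `C[N:1]=[CH2:6]` the nitrogen N1 bears a methyl group and is doubly bonded to the unsubstituted methylene carbon C6. In `[H]/N=[C:9](/C)[NH2:3]` the carbon C9 bears a methyl group, an imino nitrogen with its hydrogen, and the amino group N3. In the product `[H]/N=[C:9](/C)[N:1](C)[CH2:6][NH2:3]` the amino group sits on C6, and N1 is bonded to C9. Reading the two sides against each other gives the bond changes. C6-N3 forms. N1-C9 forms. C9-N3 breaks. C6-N1 drops to a single bond. The imine has thus been inserted between C9 and its amino group. At the saddle point the reacting atoms N1, C6, N3 and C9 make up a ring of four atoms.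

The saddle point and the minima on both sides of it were optimised at B3LYP-D3(BJ)/def2-SVP in the gas phase; each of the other levels is a single point on those structures. Two things are open. What does the dispersion term contribute to the barrier? What does going to the other level do to it?

As a convention, energies are given in electronic energy at B3LYP-D3(BJ)/def2-SVP in the gas phase, unless something else is named, and a barrier is counted from the separated molecules. On the dispersion question, at B3LYP-D3(BJ)/def2-SVP, in electronic energy, the D3(BJ) dispersion term lowers the barrier, counted from the separated molecules, by 6.4 kcal/mol. As for the change of level, set against B3LYP-D3(BJ)/def2-SVP, M06-2X/def2-TZVP//B3LYP-D3(BJ)/def2-SVP raises the barrier, counted from the separated molecules, by 3.1 kcal/mol, both in electronic energy in the gas phase.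

Now the barriers themselves: keeping the structures of the saddle point and of the minima on both sides as B3LYP-D3(BJ)/def2-SVP gave them, the barrier in electronic energy above the separated molecules in the gas phase is 48.1 kcal/mol at B3LYP-D3(BJ)/def2-SVP, 54.6 kcal/mol at B3LYP/def2-SVP and 51.2 kcal/mol at M06-2X/def2-TZVP.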